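Only the structures were in view at the start, together with the bonds that change, the level, the medium and the question asked. No number of the calculation was in view. The reaction as drawn is `CCOc1ccc[n:2]c1.C1CC1[CH2:3][Cl:1]>>CCOc1ccc[n+:2]([CH2:3]C2CC2)c1.[Cl-:1]`. The step drawn here, read from left to right, is a Menshutkin-type alkylation of an azine at nitrogen by an alkyl halide. Partner A is `CCOc1ccc[n:2]c1`, which bears N2, and partner B is `[Cl:1][CH2:3]C1CC1`, which bears Cl1 and C3.

In partner A, a six-membered ring holds the nitrogen N2, and a single ring carbon separates N2 from the carbon that bears the ethoxy group. In partner B, C3 is a methylene carbon that bears Cl1 and is joined to a three-membered carbon ring. N2-C3 forms and C3-Cl1 breaks. The products are a cation with a positive formal charge on N2 and the chloride anion.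

From these structures the forecaster pictured N2 attacking C3 from the back and displacing chloride. The forecaster reasoned that the ethoxy group could not feed electrons into the lone pair on N2 from its meta position. It expected inductive withdrawal to weaken N2 as a nucleophile only slightly. A primary chloride should suit backside attack, and the three-membered ring should stand little in the way. The ring might also stabilise positive charge on C3 and trim the barrier a little, while chloride should be a mediocre leaving group. The forecaster concluded that the barrier would be typical of a neutral nitrogen nucleophile with a primary alkyl chloride in a polar medium.

For the geometry, the forecaster reasoned that charge separation would be only partly compensated at the saddle point, so the transition state should be product-like. It expected C3-Cl1 to be stretched well beyond its equilibrium length. It expected N2-C3 to be formed to a large degree and still longer than a normal single bond. The forecaster judged that the transition state would be late.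

In the calculation, the path runs in one stage. Energies are given in free energy (harmonic, 1 M) at ωB97M-V/def2-TZVP//B3LYP-D3(BJ)/ma-def2-SVP (with p functions on hydrogen) in a conductor-like polarizable continuum model of acetonitrile, unless something else is named, and a barrier is counted from the separated molecules; the geometries were optimised in that medium too. The surrounding continuum comes first. Going from the gas phase to a conductor-like polarizable continuum model of acetonitrile at B3LYP-D3(BJ)/ma-def2-SVP (with p functions on hydrogen), both on the geometries optimised in a conductor-like polarizable continuum model of acetonitrile, in electronic energy, lowers the barrier, counted from the separated molecules, by 8.1 kcal/mol. For the other two continua, going from the gas phase to a conductor-like polarizable continuum model of dichloromethane at B3LYP-D3(BJ)/ma-def2-SVP (with p functions on hydrogen), both on the geometries optimised in a conductor-like polarizable continuum model of acetonitrile, in electronic energy, lowers the barrier, counted from the separated molecules, by 7.2 kcal/mol. Likewise, going from the gas phase to a conductor-like polarizable continuum model of water at B3LYP-D3(BJ)/ma-def2-SVP (with p functions on hydrogen), both on the geometries optimised in a conductor-like polarizable continuum model of acetonitrile, in electronic energy, lowers the barrier, counted from the separated molecules, by 8.3 kcal/mol.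

How high is the climb itself? The barrier in free energy (harmonic, 1 M) above the separated molecules in a conductor-like polarizable continuum model of acetonitrile, always with the saddle point and the minima on both sides as optimised at B3LYP-D3(BJ)/ma-def2-SVP (with p functions on hydrogen), comes to 19.2 kcal/mol at B3LYP-D3(BJ)/ma-def2-SVP (with p functions on hydrogen), 22.2 kcal/mol at B3LYP-D3(BJ)/def2-TZVP, 28.8 kcal/mol at M06-2X/def2-TZVP, 26.6 kcal/mol at PBE0-D3(BJ)/def2-TZVP and 27.7 kcal/mol at ωB97M-V/def2-TZVP. The blind forecast of 26.0 kcal/mol for the barrier in free energy (harmonic, 1 M) above the separated molecules at ωB97M-V/def2-TZVP//B3LYP-D3(BJ)/ma-def2-SVP (with p functions on hydrogen) in a conductor-like polarizable continuum model of acetonitrile was 1.7 kcal/mol too low, which counts as a hit. For the two sides of the drawn equation, the calculation has a reaction energy in free energy (harmonic, 1 M) between the separate, relaxed molecules of the two sides at ωB97M-V/def2-TZVP//B3LYP-D3(BJ)/ma-def2-SVP (with p functions on hydrogen) in a conductor-like polarizable continuum model of acetonitrile that comes to -3.6 kcal/mol.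

The geometry of the saddle point comes next. The new contact spans N2-C3 measuring 2.36 Å at the transition state. The forecast of 2.08 Å for N2-C3 was 0.28 Å too short. The product carries N2-C3 measuring 1.49 Å at the product end of the path. Partner B enters with C3-Cl1 measuring 1.85 Å at the reactant end of the path, and the optimised saddle point has C3-Cl1 measuring 2.41 Å at the transition state. The forecast of 2.42 Å for C3-Cl1 was 0.01 Å too long, which counts as a hit. The three reacting atoms there make an angle N2-C3-Cl1 of 156° at the transition state.

The electronic side of the same structure needs its terms defined: bond orders are Wiberg bond orders in the IAO basis and charges are IAO charges, at B3LYP-D3(BJ)/ma-def2-SVP (with p functions on hydrogen). Partner A has given up 0.17 e of charge at the transition state, and partner B has taken up 0.17 e of charge at the transition state. Atom by atom, the path shows N2 with a charge of -0.30 e at the reactant end of the path and N2 with a charge of -0.22 e at the transition state. The departing atom appears as Cl1 with a charge of -0.21 e at the reactant end of the path and as Cl1 with a charge of -0.68 e at the transition state.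

How far have the two bonds come at this point? The saddle point has a bond order of 0.21 for N2-C3 and a bond order of 0.41 for C3-Cl1. N2-C3 stands at 22% of its change in bond order, and C3-Cl1 stands at 56% of its change in bond order. The two forming and breaking bonds have made 39% of their change in bond order on average, with a synchronicity of 0.56 at the transition state. The blind forecast that the transition state would be late does not hold: this is an early transition state.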